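`C/[N:9]=[C:3](\c1ccc([N+](=O)[O-])cc1)[O:2][C:7](C)=O`

How does the group on C3 bear on the barrier when the acetyl group moves from oxygen to nitrogen in these four molecules, and what else changes along with that barrier?

Your question has two parts, and we can take them in turn, beginning with the drawing. Take the 4-nitrophenyl member, `C/[N:9]=[C:3](\c1ccc([N+](=O)[O-])cc1)[O:2][C:7](C)=O>>C[N:9]([C:3](c1ccc([N+](=O)[O-])cc1)=[O:2])[C:7](C)=O`. C3 carries the group that varies, a double bond to N9 and a single bond to O2. N9 bears a methyl group. O2 bears the acetyl group, whose carbonyl carbon is C7, and C7 also holds a methyl group and its own oxygen.

The labels are shared, and the ethyl member reads the same way: `CC/[C:3](=[N:9]\C)[O:2][C:7](C)=O>>CC[C:3]([N:9](C)[C:7](C)=O)=[O:2]`. Every member undergoes one change. N9-C7 forms and O2-C7 breaks, and the acetyl group passes from O2 to N9. C3-O2 rises to a double bond and C3-N9 drops to a single bond. In the product, N9 has three carbon neighbours: the methyl carbon, C3 and C7.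

Now compare the members. Each one has a methyl group on N9 and the acetyl group on O2. The one difference is the group on C3, the carbon that links O2 and N9. That group sits one bond from C3 itself and stays there throughout, on the side of the molecule away from the methyl on C7. It never touches C7 directly.

The drawings fall into two groups. Three members carry a benzene ring on C3, with a substituent on the ring carbon opposite the point of attachment: the 4-nitrophenyl, the 4-(trifluoromethyl)phenyl and the 4-cyanophenyl member. The fourth, `CC/[C:3](=[N:9]\C)[O:2][C:7](C)=O`, is the ethyl member, with an open chain on C3 and no ring.

That leaves some open questions. How high is each barrier? Do the three ring members stand apart from the ethyl member? Which other quantity changes from member to member?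

One convention covers every energy from here on: barriers are counted from the reactant at its lowest located minimum; unless something else is named they are given in electronic energy, in the gas phase, at ωB97M-V/def2-TZVP//B3LYP-D3(BJ)/def2-SVP. Begin with the ethyl member and the member with the nitro group: the barrier in electronic energy above the reactant at its lowest located minimum at ωB97M-V/def2-TZVP//B3LYP-D3(BJ)/def2-SVP in the gas phase for the ethyl member, 19.7 kcal/mol, is lower than that for the 4-nitrophenyl member, 21.2 kcal/mol. The remaining two members go side by side: the barrier in electronic energy above the reactant at its lowest located minimum at ωB97M-V/def2-TZVP//B3LYP-D3(BJ)/def2-SVP in the gas phase for the 4-(trifluoromethyl)phenyl member, 20.3 kcal/mol, and that for the 4-cyanophenyl member, 20.4 kcal/mol, are about the same. Across the four, the calculation finds a range of 1.5 kcal/mol between the lowest and the highest value of the barrier in electronic energy above the reactant at its lowest located minimum at ωB97M-V/def2-TZVP//B3LYP-D3(BJ)/def2-SVP in the gas phase in the series.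

Now take the other quantities one at a time, starting with the reaction energy. Where does each product lie relative to its reactant? In rising order of the reaction energy in electronic energy between the separate, relaxed molecules of the two sides at ωB97M-V/def2-TZVP//B3LYP-D3(BJ)/def2-SVP in the gas phase: the ethyl member, -17.2 kcal/mol; the 4-(trifluoromethyl)phenyl member, -15.6 kcal/mol, and the 4-cyanophenyl member, -15.4 kcal/mol, and the 4-nitrophenyl member, -15.2 kcal/mol, about the same.

Next comes the geometry of the saddle point. How far does C7 stand from the atom it is leaving and from the atom it is joining? The optimised structures have lengths of 1.91 Å for N9-C7 and 1.77 Å for O2-C7 at the transition state of the 4-nitrophenyl member, and lengths of 1.90 Å for N9-C7 and 1.75 Å for O2-C7 at the transition state of the ethyl member. For the two remaining members, the distances are lengths of 1.91 Å for N9-C7 and 1.75 Å for O2-C7 at the transition state of the 4-(trifluoromethyl)phenyl member, and lengths of 1.92 Å for N9-C7 and 1.75 Å for O2-C7 at the transition state of the 4-cyanophenyl member.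

Distances are one view; bond orders are another, and they need a definition: the bond orders are of Wiberg's kind, in the IAO basis, at B3LYP-D3(BJ)/def2-SVP. How far has the bonding changed at the saddle point? The two forming and breaking bonds have made 45% of their change in bond order on average at the transition state of the 4-nitrophenyl member, and the two forming and breaking bonds have made 45% of their change in bond order on average at the transition state of the ethyl member. Likewise, the two forming and breaking bonds have made 44% of their change in bond order on average at the transition state of the 4-(trifluoromethyl)phenyl member, and the two forming and breaking bonds have made 44% of their change in bond order on average at the transition state of the 4-cyanophenyl member.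

How evenly do the two bonds change? The computed values are a synchronicity of 0.85 at the transition state of the 4-nitrophenyl member and a synchronicity of 0.87 at the transition state of the ethyl member. Beside them stand a synchronicity of 0.86 at the transition state of the 4-(trifluoromethyl)phenyl member and a synchronicity of 0.86 at the transition state of the 4-cyanophenyl member.

Finally, where does the saddle point lie along the path? The transition state is central in all four members.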